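`C/[C:6]([CH3:4])=[CH:10]/[CH-:7][N+:5]#[C:2]c1ccncc1`

Two methyl groups sit on C6 of the reactant `C[C:6]([CH3:4])=[CH:10][CH-:7][N+:5]#[C:2]c1ccncc1`, and C6 is double-bonded to C10. C10 is bonded in turn to C7, the carbon with the formal negative charge. C7 is joined to N5, which bears the formal positive charge and is triple-bonded to C2, and C2 carries a pyridine ring. The step as drawn is `C/[C:6]([CH3:4])=[CH:10]/[CH-:7][N+:5]#[C:2]c1ccncc1>>C[C:6](=[CH2:4])/[CH:10]=[CH:7]\[N:5]=[CH:2]\c1ccncc1`. As drawn, from left to right, this step is a [1,6] shift of hydrogen from a methyl group, cis to the dipole on the far carbon of the vinyl group, to the nitrile carbon of a C-vinyl nitrile ylide, giving a 2-azatriene.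

One bond forms, H4-C2, and one breaks, H4-C4. The drawn structures also rewrite the chain: C4-C6 rises to a double bond, C6-C10 drops to a single bond, C10-C7 rises to a double bond and N5-C2 drops to a double bond. How far is H4 from C4 and from C2 at the transition state? How far has each of its two bonds changed there? What charge does H4 carry on the way? How high is the barrier, and where does the step end?

The path opens with an H4-C4 distance of 1.11 Å at the reactant end of the path and closes with an H4-C2 distance of 1.10 Å at the product end of the path. Between these ends, the optimised saddle point has H4-C2 at 1.44 Å and H4-C4 at 1.29 Å at the transition state, and it has a single imaginary frequency of 1084i cm-1. The bond orders are of Wiberg's kind, in the IAO basis and the charges are IAO charges, at B3LYP-D3(BJ)/def2-SVP. The same structure carries an H4-C2 bond order of 0.38 at the transition state and an H4-C4 bond order of 0.55. Measured against both ends of the path, H4-C2 has made 41% of its change in bond order, and H4-C4 has made 42% of its change in bond order. At the transition state, H4-C4 and H4-C2 are about equally far along. This is a central transition state, and the path runs in one stage. Along the chain, the transition state has a C4-C6 bond order of 1.23 at the transition state, a C10-C7 bond order of 1.29 and a C6-C10 bond order of 1.53.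

For the moving hydrogen, the charges are a charge of 0.13 e on H4 at the reactant end of the path and a charge of 0.13 e on H4 at the transition state. The carbon it departs from has a charge of -0.40 e on C4 at the reactant end of the path and a charge of -0.36 e on C4 at the transition state.

Now the energies. Unless the sentence names something else, read every energy as enthalpy at PBE0-D3(BJ)/def2-TZVP on geometries from B3LYP-D3(BJ)/def2-SVP in the gas phase and every barrier as measured from the reactant at its lowest located minimum. For the climb to the saddle point, the calculation gives a barrier of 9.8 kcal/mol above the reactant at its lowest located minimum, in enthalpy at PBE0-D3(BJ)/def2-TZVP//B3LYP-D3(BJ)/def2-SVP in the gas phase. The computed end point of the step is a -23.7 kcal/mol reaction energy between the reactant and the product, each at its lowest located minimum, in enthalpy at PBE0-D3(BJ)/def2-TZVP//B3LYP-D3(BJ)/def2-SVP in the gas phase.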